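I start with what is drawn. The ethoxycarbonyl member reacts like this: `CCOC(=O)/[C:11]([CH:4]=[CH2:9])=[CH:5]/[CH:1]=[CH:7]\[CH3:8]>>CCOC(=O)[C:11](=[CH:4]/[CH3:9])/[CH:5]=[CH:1]\[CH:7]=[CH2:8]`. The 4-hydroxyphenyl member starts from `[CH2:9]=[CH:4]/[C:11](=[CH:5]\[CH:1]=[CH:7]/[CH3:8])c1ccc(O)cc1` and ends at `[CH2:8]=[CH:7]/[CH:1]=[CH:5]\[C:11](=[CH:4]/[CH3:9])c1ccc(O)cc1`, and the labels carry over. C8 is a methyl carbon at one end of the chain. C9 is the methylene end at the other. Between them run C7, C1, C5, C11 and C4. I commit to this: H8 moves from one chain end to the other. The H8-C8 bond breaks and the H8-C9 bond forms. Along the chain, C8-C7, C1-C5 and C11-C4 rise to a double bond, while C7-C1, C5-C11 and C4-C9 drop to a single bond.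

The one change is the group on C11. C11 stands in the middle of the reacting chain, and neither the forming nor the breaking bond touches it.

The forecaster judged that a group on C11 would interact directly with the delocalized electrons of the transition state. The forecaster reasoned that the shifting hydrogen would carry partial protonic character and leave the chain somewhat electron rich. The forecaster expected the ester group to stabilise that chain at the transition state beyond what it would do in the reactant. The forecaster thought the 4-hydroxyphenyl group would be twisted out of plane and would gain little. The forecaster concluded that the ethoxycarbonyl member would have the lower barrier, and it guessed the size of the gap as well.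

Energies are given in electronic energy at ωB97M-V/def2-TZVP//B3LYP-D3(BJ)/def2-SVP in the gas phase, unless something else is named, and a barrier is counted from the reactant at its lowest located minimum. The blind forecast that the ethoxycarbonyl member would have the lower barrier holds: the barrier in electronic energy above the reactant at its lowest located minimum at ωB97M-V/def2-TZVP//B3LYP-D3(BJ)/def2-SVP in the gas phase for the 4-hydroxyphenyl member, 27.8 kcal/mol, is higher than that for the ethoxycarbonyl member, 25.8 kcal/mol. For the gap itself, the barrier in electronic energy above the reactant at its lowest located minimum at ωB97M-V/def2-TZVP//B3LYP-D3(BJ)/def2-SVP in the gas phase of the 4-hydroxyphenyl member lies 2.0 kcal/mol above that of the ethoxycarbonyl member. The blind forecast of 2.0 kcal/mol for the gap by which the ethoxycarbonyl member would lie below the other, both barriers taken in electronic energy above the reactant at its lowest located minimum at ωB97M-V/def2-TZVP//B3LYP-D3(BJ)/def2-SVP in the gas phase, came out exactly right, which counts as a hit.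

Now the transition states, one bond at a time. H8 is the atom I ask about. By bond order is meant the Wiberg bond order in the IAO basis, by charge the IAO charge, at B3LYP-D3(BJ)/def2-SVP. I take the ethoxycarbonyl member. H8-C9 at the transition state of the ethoxycarbonyl member, 1.37 Å, and H8-C8, 1.37 Å, are about the same. H8-C8 and H8-C9 are about equally far along at the transition state of the ethoxycarbonyl member. I turn to the 4-hydroxyphenyl member. H8-C9 at the transition state of the 4-hydroxyphenyl member, 1.37 Å, and H8-C8, 1.37 Å, are about the same. H8-C8 and H8-C9 are about equally far along at the transition state of the 4-hydroxyphenyl member.

I set the two side by side and bring in the charges on the reacting atoms: the two members are about the same in the H8-C9 distance, the H8-C8 distance, the charge on H8, the charge on C8 and the charge on C9, all at the transition state. Where does each saddle point sit on its path? The transition state is central in both members.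

Where does the step end? The reaction energy in electronic energy between the separate, relaxed molecules of the two sides at ωB97M-V/def2-TZVP//B3LYP-D3(BJ)/def2-SVP in the gas phase for the 4-hydroxyphenyl member, 1.0 kcal/mol, is higher than that for the ethoxycarbonyl member, -2.1 kcal/mol.

One comparison of the two barriers remains. The barrier in electronic energy above the reactant at its lowest located minimum at B3LYP-D3(BJ)/def2-SVP in the gas phase for the ethoxycarbonyl member, 20.7 kcal/mol, is lower than that for the 4-hydroxyphenyl member, 21.8 kcal/mol.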